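`[CH2:2]=[CH2:5].C1CCC([C:6](=[O:1])[O:7][OH:4])C1`

What does a cyanomethyl group on C5 do to the step `[CH2:2]=[CH2:5].C1CCC([C:6](=[O:1])[O:7][OH:4])C1>>[CH2:2]1[CH2:5][O:4]1.C1CCC([C:6]([OH:1])=[O:7])C1`?

Three bonds form here, C2-O4, C5-O4 and H4-O1, and two break, O4-H4 and O4-O7. O4 passes from O7 to the two carbons C2 and C5, and H4 passes from O4 to O1. The products are `[CH2:2]1[CH2:5][O:4]1`, with its three-membered ring, and `O=C(O)C1CCCC1`. The second member keeps the partner `[O:1]=[C:6]([O:7][OH:4])C1CCCC1` and replaces `[CH2:2]=[CH2:5]` by `[CH2:2]=[CH:5]CC#N`. The cyanomethyl group sits on C5, an atom that gains a bond to O4, whereas C2, the other atom gaining a bond to O4, carries two hydrogens in both members. The hydrogen member has a hydrogen at that place.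

Three questions are open. What happens to the barrier? Do C5-O4 and C2-O4 respond alike at the transition state? Do the transfer of H4 and the breaking of O4-O7 take any notice of the group?

For the energies, unless something else is named, an energy here is an electronic energy at ωB97M-V/def2-TZVP on geometries from B3LYP-D3(BJ)/def2-SVP in the gas phase and a barrier is counted from the separated molecules. In the calculation, going from the hydrogen member to the cyanomethyl member raises the barrier in electronic energy above the separated molecules at ωB97M-V/def2-TZVP//B3LYP-D3(BJ)/def2-SVP in the gas phase by 1.2 kcal/mol, from 26.8 kcal/mol to 28.0 kcal/mol.

For the transition states, the bond orders are of Wiberg's kind, in the IAO basis, at B3LYP-D3(BJ)/def2-SVP. As for their place on the path, the transition state is early in both members.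

C5 carries the group. The bond to ask about now is C5-O4. How long is it in each transition state? In the optimised structures, C5-O4 at the transition state of the cyanomethyl member, 1.94 Å, is shorter than that bond at the transition state of the hydrogen member, 2.04 Å. Then comes C2-O4, at the methylene end. Here the computed geometries say that C2-O4 at the transition state of the cyanomethyl member, 2.13 Å, is longer than that bond at the transition state of the hydrogen member, 2.02 Å.

How do these two bonds stand against each other within one member? C2-O4 at the transition state of the hydrogen member, 2.02 Å, and C5-O4, 2.04 Å, are about the same, and C2-O4 and C5-O4 are about equally far along at the transition state of the hydrogen member. With the group in place, C2-O4 at the transition state of the cyanomethyl member, 2.13 Å, is longer than C5-O4, 1.94 Å.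

What of H4 and O4-O7, further from the group? Across the pair, the calculation finds that the two members are about the same in the H4-O1 distance, the O4-H4 distance, the O4-O7 distance, the share of its change in bond order that C2-O4 has made, the share of its change in bond order that C5-O4 has made, the share of its change in bond order that H4-O1 has made, the share of its change in bond order that O4-H4 has made and the share of its change in bond order that O4-O7 has made, all at the transition state. Around H4, H4-O1 at the transition state of the hydrogen member, 1.57 Å, is longer than O4-H4, 1.02 Å, and O4-H4 at the transition state of the cyanomethyl member, 1.02 Å, is shorter than H4-O1, 1.55 Å.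

Each member still ranks its own bonds. O4-O7 is further along than O4-H4 at the transition state of the hydrogen member, and at the transition state of the hydrogen member, C5-O4 is further along than H4-O1. At the transition state of the cyanomethyl member, O4-H4 is less advanced than O4-O7, and at the transition state of the cyanomethyl member, H4-O1 is less advanced than C5-O4.

Where does each member end? The computed energies of the two sides close the comparison: the reaction energy in electronic energy between the separate, relaxed molecules of the two sides at ωB97M-V/def2-TZVP//B3LYP-D3(BJ)/def2-SVP in the gas phase for the cyanomethyl member, -48.5 kcal/mol, is lower than that for the hydrogen member, -47.4 kcal/mol.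

Does the barrier go with the C2-O4 distance at the transition state?

In this pair the lower barrier in electronic energy above the separated molecules at ωB97M-V/def2-TZVP//B3LYP-D3(BJ)/def2-SVP in the gas phase goes with the shorter C2-O4 distance at the transition state.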